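The question is how high the barrier stands and what the transition state looks like in `CC[C:8](C)=[C:6]=O.CCC[CH:2]=[O:4]>>CCC[C@@H:2]1[C@:8](C)(CC)[C:6](=O)[O:4]1`.

The forecaster could see only the structures, the bonds that change, the level and the medium; it could see no number of the calculation. Partner A is `CC[C:8](C)=[C:6]=O`, which bears C6 and C8, and partner B is `CCC[CH:2]=[O:4]`, which bears C2 and O4. Two bonds form, C8-C2 and C6-O4. C8-C6 drops to a single bond, and C2-O4 drops to a single bond. C6 keeps its double bond to the unlabelled oxygen in both structures. C8 bears a methyl group and an ethyl group, C2 bears one hydrogen and a propyl chain, and O4 is bonded only to C2 in partner B. The product as drawn has a four-membered ring, and it has stereocentres at two of its ring carbons.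

The forecaster pictured O4 attacking C6 of partner A. It expected a partly formed C6-O4 bond at the transition state, and it expected C8-C2 to be a long contact there. The forecaster reasoned that the alkyl groups on C8 would donate electron density and make C6 less electrophilic. The forecaster judged partner B to be an ordinary aldehyde with nothing to push it toward reaction. It assumed that no catalyst or polar medium would support the charge separation between O4 and C6. The forecaster also expected a cost in entropy for holding two molecules in a tight and ordered arrangement. The forecaster concluded that these factors would push the free-energy barrier up. The forecaster reasoned that one bond would be partly formed and the other barely begun at the transition state. The forecaster concluded that the ring would still be open and that the saddle point would be central.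

Now the calculation. The saddle point it locates has a single imaginary frequency of 459i cm-1. Of the stretching of the two forming bonds in the imaginary mode, C6-O4 makes up 84%. Along the path the bonds change in one stage.

How long are the forming bonds at this saddle point? The optimised structure has C8-C2 measuring 2.39 Å at the transition state. The forecast of 2.25 Å for C8-C2 was 0.14 Å too short, which counts as a hit. The carbon-oxygen contact of the ring comes out with C6-O4 measuring 1.78 Å. The forecast of 1.85 Å for C6-O4 was 0.07 Å too long, which counts as a hit. The closed ring has C8-C2 measuring 1.57 Å at the product end of the path and C6-O4 measuring 1.36 Å.

Charges are IAO charges and bond orders are Wiberg bond orders in the IAO basis, at B3LYP-D3(BJ)/def2-SVP. How far have the bonds come? The transition state carries a C8-C2 bond order of 0.27 at the transition state and a C6-O4 bond order of 0.42. The other two changing bonds carry a C8-C6 bond order of 1.37 and a C2-O4 bond order of 1.36. C8-C2 stands at 29% of its change in bond order, and C6-O4 stands at 39% of its change in bond order. On average the two forming bonds stand at 34% of their change in bond order. The blind forecast that the transition state would be central does not hold: the saddle point is early.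

The energies remain. Here energies are given in free energy (low modes after Grimme, 1 atm) at ωB97M-V/def2-TZVP//B3LYP-D3(BJ)/def2-SVP in the gas phase, unless something else is named, and a barrier is counted from the separated molecules. The frontier orbitals of the two partners come before the climb: the gap from the HOMO of partner A to the LUMO of partner B at B3LYP-D3(BJ)/def2-SVP, 5.2 eV, is smaller than the gap from the HOMO of partner B to the LUMO of partner A at B3LYP-D3(BJ)/def2-SVP, 6.1 eV.

Which partner pays for reaching the saddle point? The electronic distortion energy of partner B at B3LYP-D3(BJ)/def2-SVP in the gas phase, 8.7 kcal/mol, is smaller than that of partner A, 22.8 kcal/mol. Against this cost stands an electronic interaction energy of -9.2 kcal/mol between the two distorted partners at the transition state at B3LYP-D3(BJ)/def2-SVP in the gas phase. The 22.8 kcal/mol of electronic energy to distort partner A, the 8.7 kcal/mol of electronic energy to distort partner B and the electronic interaction energy of -9.2 kcal/mol between them add up to the barrier of 22.3 kcal/mol in electronic energy above the separated molecules at B3LYP-D3(BJ)/def2-SVP in the gas phase.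

The step as a whole carries a -16.5 kcal/mol reaction energy in free energy (low modes after Grimme, 1 atm) between the separate, relaxed molecules of the two sides at ωB97M-V/def2-TZVP//B3LYP-D3(BJ)/def2-SVP in the gas phase.

How high, then, is the climb? The calculation arrives at a barrier of 41.7 kcal/mol in free energy (low modes after Grimme, 1 atm) above the separated molecules at ωB97M-V/def2-TZVP//B3LYP-D3(BJ)/def2-SVP in the gas phase. The blind forecast of 36.0 kcal/mol for the barrier in free energy (low modes after Grimme, 1 atm) above the separated molecules at ωB97M-V/def2-TZVP//B3LYP-D3(BJ)/def2-SVP in the gas phase was 5.7 kcal/mol too low.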